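The forecaster could see the structures, the two bonds that break, the level and the medium, and it could see no number of the calculation. The step as drawn is `O=[c:9]1[o:3][c:5](C2CCC2)[n:6][n:7]1C1CC1>>O=[C:9]=[O:3].C1CC([C:5]#[N+:6][N-:7]C2CC2)C1`. The step drawn here, read from left to right, is a loss of carbon dioxide from a 1,3,4-oxadiazol-2(3H)-one to a nitrile imine. The reactant, `O=[c:9]1[o:3][c:5](C2CCC2)[n:6][n:7]1C1CC1`, is a five-membered ring that carries a cyclobutyl group and a cyclopropyl group. The cyclobutyl group is attached to C5 and the cyclopropyl group to N7, while C9 bears the exocyclic oxygen and is bonded to O3 and N7. N6 lies between C5 and N7. Two ring bonds break, C5-O3 and N7-C9, and the drawing shows no new bond. C9 leaves with its two oxygens as carbon dioxide, `O=C=O`. The atoms C5, N6 and N7 stay joined in `[C:5](#[N+:6][N-:7]C1CC1)C1CCC1`, which keeps both small rings and shows C5-N6 as a triple bond, with a formal positive charge on N6 and a formal negative charge on N7.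

The forecaster reasoned that the two breaking bonds would differ in character. It expected C5-O3 to lengthen as C5-N6 tightened toward a triple bond. The forecaster pictured N7-C9 as an amide-type bond with partial double-bond character from the lone pair on nitrogen, and it reasoned that this bond should resist stretching and lag behind. From this contrast the forecaster expected a transition state with C5-O3 markedly more stretched than N7-C9. For the height of the climb the forecaster reasoned that the products would lie above the reactant and that the barrier would have to exceed that difference. It thought that the loss of ring delocalization and the breaking of two strong sigma bonds would be repaid only in part at the saddle point, and that this cost would fix the barrier. The forecaster judged that the transition state would lie in the central region of the path, since one bond would be partly broken and the other advanced but still unseparated.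

The opening question for the calculation is the cost of the whole change. Here the level is ωB97M-V/def2-TZVP//B3LYP-D3(BJ)/def2-SVP in the gas phase, energies are told in enthalpy and a barrier is measured from the minimum at the reactant end of the path, save where something else is named. For the change as drawn the calculation arrives at a reaction energy that comes to 45.8 kcal/mol in enthalpy between the minima at the two ends of the path at ωB97M-V/def2-TZVP//B3LYP-D3(BJ)/def2-SVP in the gas phase. The saddle point is the next height to ask about. One set of structures, the saddle point and the minima on both sides as optimised at B3LYP-D3(BJ)/def2-SVP, gives a barrier in enthalpy above the minimum at the reactant end of the path in the gas phase of 51.9 kcal/mol at B3LYP-D3(BJ)/def2-SVP, 51.9 kcal/mol at B3LYP/6-31G(d), 59.8 kcal/mol at M06-2X/6-31G(d), 54.7 kcal/mol at ωB97X-D/6-311+G(d,p) and 57.3 kcal/mol at ωB97M-V/def2-TZVP. The blind forecast of 37.0 kcal/mol for the barrier in enthalpy above the minimum at the reactant end of the path at ωB97M-V/def2-TZVP//B3LYP-D3(BJ)/def2-SVP in the gas phase lies 20.3 kcal/mol under the calculated value.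

Next comes the geometry of the ring as it opens. The ring begins with C5-O3 measuring 1.36 Å at the reactant end of the path and N7-C9 measuring 1.37 Å. The optimised transition state has C5-O3 measuring 2.50 Å at the transition state. The forecast of 2.05 Å for C5-O3 is 0.45 Å shorter than the calculated value. On the nitrogen side of the ring the same structure has N7-C9 measuring 1.69 Å. The forecast of 1.80 Å for N7-C9 is 0.11 Å longer than the calculated value and counts as a hit.

Distances alone leave open how the electrons have moved. Charges are IAO charges and bond orders are Wiberg bond orders in the IAO basis, at B3LYP-D3(BJ)/def2-SVP. The ring oxygen goes from O3 with a charge of -0.31 e at the reactant end of the path to O3 with a charge of -0.52 e at the transition state. The carbon it is leaving goes from C5 with a charge of 0.31 e at the reactant end of the path to C5 with a charge of 0.20 e at the transition state. The two breaking bonds carry a bond order of 0.10 for C5-O3 and a bond order of 0.58 for N7-C9. The bonds around them show a bond order of 2.22 for C5-N6, a bond order of 1.61 for C9-O3 and a bond order of 1.27 for N6-N7. The path runs in one stage. Measured on the scale of each bond's own change, C5-O3 stands at 91% of its change in bond order at the transition state, and N7-C9 stands at 50% of its change in bond order. On average the two breaking bonds stand at 70% of their change in bond order. As for the place of the saddle point on the path, the blind forecast that the transition state would be central does not hold: the transition state is late.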